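What could the forecaster see? It saw the structures of the step, `CCOC(=O)[C:2]#[N+:5][O-:6].C1CC1[C:3]#[CH:8]>>CCOC(=O)[c:2]1[n:5][o:6][c:3](C2CC2)[cH:8]1`, along with the bonds that change, the level and the medium. What stayed out of sight? Every number of the calculation.

The step drawn here, read from left to right, is a 1,3-dipolar cycloaddition of a nitrile oxide to an alkyne. Partner A is `CCOC(=O)[C:2]#[N+:5][O-:6]`, which bears C2, N5 and O6, and partner B is `[CH:8]#[C:3]C1CC1`, which bears C3 and C8. An ester group stands on C2, a cyclopropyl ring stands on C3, and C8 carries a hydrogen. The drawing shows two new bonds, C2-C8 and O6-C3. The product is a five-membered ring.

The forecaster reasoned that the ester group on C2 would make that carbon electrophilic. It expected the cyclopropyl ring on C3 to act as a modest donor and to place the largest coefficient on C8. The strongest overlap should then lie between C8 and C2. The forecaster reasoned that this matched pairing would keep the barrier down, and that a linear alkyne would distort cheaply. It guessed a definite length for each forming bond at the transition state, with C2-C8 the shorter and O6-C3 the longer of the two. Both should still lie a long way from their final values in the ring, and the forecaster expected an early transition state.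

Every claim now needs a number, and every number needs a convention. Unless the sentence names something else, read every energy as electronic energy at ωB97M-V/def2-TZVP on geometries from B3LYP-D3(BJ)/def2-SVP in the gas phase and every barrier as measured from the complex of the two partners.

What does it cost to bend each molecule into the shape of the saddle point? The electronic distortion energy of partner B at B3LYP-D3(BJ)/def2-SVP in the gas phase, 3.8 kcal/mol, is smaller than that of partner A, 14.7 kcal/mol. How do these costs combine with the interaction between the partners? The 14.7 kcal/mol of electronic energy to distort partner A, the 3.8 kcal/mol of electronic energy to distort partner B and the electronic interaction energy of -11.7 kcal/mol between them add up to the barrier of 6.8 kcal/mol in electronic energy above the separated molecules at B3LYP-D3(BJ)/def2-SVP in the gas phase.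

How high, then, is the climb? For that climb the calculation gives a barrier of 15.4 kcal/mol above the complex of the two partners, in electronic energy at ωB97M-V/def2-TZVP//B3LYP-D3(BJ)/def2-SVP in the gas phase. The blind forecast of 10.0 kcal/mol for the barrier in electronic energy above the complex of the two partners at ωB97M-V/def2-TZVP//B3LYP-D3(BJ)/def2-SVP in the gas phase lies 5.4 kcal/mol under the calculated value.

Is there a stop on the way between the two ends? The path runs in one stage. And what separates those ends in energy? The step closes with a reaction energy of -84.8 kcal/mol between the minima at the two ends of the path, in electronic energy at ωB97M-V/def2-TZVP//B3LYP-D3(BJ)/def2-SVP in the gas phase.

Next comes the geometry: how far apart do the reacting atoms stand at the saddle point? The carbon-carbon contact comes first, and the optimised structure has C2-C8 measuring 2.18 Å at the transition state. The forecast of 2.18 Å for C2-C8 is exactly the calculated value and counts as a hit. For comparison, the finished ring has C2-C8 measuring 1.43 Å at the product end of the path.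

What of the contact at the oxygen end? In the calculation it stands with O6-C3 measuring 2.60 Å at the transition state. The forecast of 2.40 Å for O6-C3 is 0.20 Å shorter than the calculated value. The ring then holds O6-C3 measuring 1.35 Å at the product end of the path.

A distance is one yardstick, and the last question needs a second. Charges are IAO charges and bond orders are Wiberg bond orders in the IAO basis, at B3LYP-D3(BJ)/def2-SVP. What do the new contacts carry at the saddle point? The computed structure has a C2-C8 bond order of 0.27 at the transition state and an O6-C3 bond order of 0.13. And the bonds the partners brought with them? Here the values are an N5-O6 bond order of 1.48, a C2-N5 bond order of 2.05 and a C8-C3 bond order of 2.60.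

How far has each new bond come on its way to the product? C2-C8 stands at 21% of its change in bond order, and O6-C3 stands at 12% of its change in bond order. The two forming bonds have made 17% of their change in bond order on average. The blind forecast that the transition state would be early holds: this is an early transition state.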